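I start with the drawing: `CC(C)[C:1]#[N+:6][CH-:7][C:2]1=[C:8]([CH3:3])CCC1>>CC(C)/[CH:1]=[N:6]/[CH:7]=[C:2]1/CCC[C:8]1=[CH2:3]`. C1 is the nitrile carbon. It carries an isopropyl group and is bonded to N6. N6 is bonded to C7, which bears one hydrogen and the formal negative charge. C7 is attached to C2, a ring carbon. The ring has five carbons. C2 is double-bonded to C8, and C8 carries the methyl group. C3 is the carbon of that methyl group, and H3 is one of its hydrogens.

As drawn, from left to right, this step is a [1,6] shift of hydrogen from a methyl group, cis to the dipole on the far carbon of the vinyl group, to the nitrile carbon of a C-vinyl nitrile ylide, giving a 2-azatriene.

Now I do the bookkeeping. H3-C3 breaks. H3-C1 forms. C3-C8 rises to a double bond, C2-C7 rises to a double bond, C8-C2 drops to a single bond, and C1-N6 drops from a triple to a double bond. C7-N6 is drawn single on both sides. The chain runs C3, C8, C2, C7, N6, C1, so H3 has to cross from one end of it to the other. That leaves me with questions. Where does H3 stand at the saddle point? Is it nearer C3 or C1? Has one bond come further than the other? What happens to the charge on H3 and on the two carbons? And what does the carbon frame do meanwhile?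

I take the geometry now. The optimised structure has H3-C1 at 1.40 Å and H3-C3 at 1.33 Å at the transition state. For scale, the reactant has H3-C3 measuring 1.10 Å at the reactant end of the path, and the product has H3-C1 measuring 1.11 Å at the product end of the path.

Lengths alone leave the question of progress open, so I turn to bond orders. Bond orders are Wiberg bond orders in the IAO basis and charges are IAO charges, at B3LYP-D3(BJ)/def2-SVP. At the transition state, H3-C3 and H3-C1 are about equally far along. In the calculation, H3-C1 stands at 45% of its change in bond order at the transition state, and H3-C3 stands at 47% of its change in bond order.

Next I look at the frame. I read C3-C8 with a bond order of 1.26, C2-C7 with a bond order of 1.28 and C8-C2 with a bond order of 1.49. The next link in the chain shows C7-N6 with a bond order of 1.42.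

Now the charges, each beside its starting value. H3 carries a charge of 0.13 e on H3 at the reactant end of the path, next to a charge of 0.12 e on H3 at the transition state. For the donating carbon, I find a charge of -0.39 e on C3 at the reactant end of the path, next to a charge of -0.36 e on C3 at the transition state. For the receiving carbon, I find a charge of -0.05 e on C1 at the reactant end of the path, next to a charge of 0.02 e on C1 at the transition state.

Where between the two ends does the saddle point lie? The transition state is central, and along the path the bonds change in one stage.

Only now do I ask how high it is. Unless something else is named, an energy here is an electronic energy at M06-2X/def2-TZVP on geometries from B3LYP-D3(BJ)/def2-SVP in the gas phase and a barrier is counted from the reactant at its lowest located minimum. The calculation gives a barrier of 19.4 kcal/mol at M06-2X/def2-TZVP//B3LYP-D3(BJ)/def2-SVP in the gas phase, in electronic energy, above the reactant at its lowest located minimum.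

Where does the step end? It ends with a reaction energy of -22.5 kcal/mol at M06-2X/def2-TZVP//B3LYP-D3(BJ)/def2-SVP in the gas phase, in electronic energy, between the reactant and the product, each at its lowest located minimum.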